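`O=C[C:5](=[CH2:7])[CH2:8][S:4][C:2]#[N:6]>>O=C[C:5]([CH2:7][N:6]=[C:2]=[S:4])=[CH2:8]`

`CC(C)(C)O[C:5](=[CH2:7])[CH2:8][S:4][C:2]#[N:6]>>CC(C)(C)O[C:5]([CH2:7][N:6]=[C:2]=[S:4])=[CH2:8]`

One class holds both reactions shown: taken from left to right as drawn, either one is a [3,3]-sigmatropic rearrangement of an allylic cyanate or thiocyanate to an isocyanate or isothiocyanate.

Both reactions share one chain of labelled atoms and the same changes of bonds along it. On the left-hand side stands an allylic thiocyanate: S4 links the cyano group, C2 and N6, to the methylene carbon C8, and C8 is attached to C5, which bears the methylene end C7. On the right-hand side stands an allylic isothiocyanate: N6 is attached to the methylene carbon C7, and C8 is now the methylene end on C5. The right-hand side has the new bond N6-C7, and S4-C8 is lost. C5-C7 drops to a single bond, while C8-C5 rises to a double bond. C2-S4 rises to a double bond, and N6-C2, a triple bond on the left-hand side, drops to a double bond. The one group that is changed stands on C5: the formyl member carries a formyl group there, the tert-butoxy member a tert-butoxy group, attached through its oxygen. C5 is an atom whose own bonds change, and it lies next to C7 and C8, the carbons of the bonds that form and break. The group keeps this place on both sides.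

The four reaction energies are electronic energies, computed for the gas phase; either member's reaction energy is a difference between the reactant and the product, each at its lowest located minimum: right-hand side less left-hand side; a difference of 1.0 kcal/mol or less is too close to call; above that, the lower reaction energy is the more negative or less positive one; the four numbers rest on the structures optimised at B3LYP-D3(BJ)/def2-SVP. At B3LYP-D3(BJ)/def2-SVP the formyl member shows a reaction energy of -10.1 kcal/mol, the tert-butoxy member one of -12.9 kcal/mol; the difference comes to 2.8 kcal/mol, and the lower value belongs to the tert-butoxy member. The formyl member's reaction energy at ωB97M-V/def2-TZVP amounts to -1.9 kcal/mol, the tert-butoxy member's to -5.2 kcal/mol, so that the tert-butoxy member lies 3.3 kcal/mol lower. Subtracting the formyl member's reaction energy from the tert-butoxy member's gives the energy of a formal exchange: the tert-butoxy member's reaction forwards, the formyl member's backwards. On going from B3LYP-D3(BJ)/def2-SVP to ωB97M-V/def2-TZVP the reaction energy of the formyl member shifts by +8.2 kcal/mol, the one of the tert-butoxy member by +7.7 kcal/mol; the difference between the two changes by 0.5 kcal/mol, from -2.8 kcal/mol to -3.3 kcal/mol. The count for this class covers 206 pairs built from 148 reactions: a reaction energy shifts by 4.2 kcal/mol in the median, a difference by 0.5 kcal/mol (sizes only); eight in ten differences change by 1.3 kcal/mol at most; ranking is possible at B3LYP-D3(BJ)/def2-SVP for 152 pairs: at ωB97M-V/def2-TZVP the ranking comes out the same in 146, opposite in none, too close to call in 6; this pair is part of that count. If a further pair from the class is to be judged, carry the difference at B3LYP-D3(BJ)/def2-SVP over unchanged; eight times out of ten the difference at ωB97M-V/def2-TZVP lies within 1.3 kcal/mol of that; in 146 of the 152 ranked pairs the lower member stays the same; for a single reaction energy the median shift is 4.2 kcal/mol, two times the difference's 0.5 kcal/mol or more; whether either level is right in itself, these counts do not say. This pair: a change of 0.5 kcal/mol in the difference, within the 1.3 kcal/mol that covers eight pairs in ten; the tert-butoxy member stays the lower member, at B3LYP-D3(BJ)/def2-SVP and at ωB97M-V/def2-TZVP.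

How often such an estimate holds was counted on some computed cases of the class; for further cases it may hold less often.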